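Bonds to make in `[CH2:3]=[S+:6][O-:9].C=CC(=O)[CH:8]=[CH2:7]>>C=CC(=O)[C@@H:8]1[CH2:3][S:6][O:9][CH2:7]1`: C3-C8 forms and O9-C7 forms. No bond breaks outright. C3-S6 drops to a single bond, and C8-C7 drops to a single bond. S6-O9 is drawn single on both sides of the arrow.

Start with the left-hand molecule. `[CH2:3]=[S+:6][O-:9]` is three heavy atoms in a row: C3 double-bonded to S6, S6 single-bonded to O9, with a formal plus on S6 and a formal minus on O9. The ends of that row are C3 and O9, and those are the two atoms that take up new bonds. S6 in the middle makes no new bond.

Now the other molecule. `C=CC(=O)[CH:8]=[CH2:7]` is a ketone with a vinyl group on each side of the carbonyl. One of the vinyl groups reacts: C8 is its inner carbon, joined to the carbonyl carbon, and C7 is its terminal methylene. The carbonyl and the other vinyl group come through untouched.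

Next, map ends onto ends. C3 bonds to the inner carbon C8, and O9 bonds to the terminal carbon C7. Tracing the ring of `C=CC(=O)[C@H:8]1[CH2:7][O:9][S:6][CH2:3]1`: C8 to C3, C3 to S6, S6 to O9, O9 to C7, C7 back to C8. C3 is now a methylene between C8 and S6, and C7 is a methylene between C8 and O9. C8 keeps its hydrogen, carries the side chain with the carbonyl and the remaining vinyl group, and is a stereocentre as drawn. The formal charges on S6 and O9 are gone in the product.

All these changes belong to the same step. The transition state is endo, with the ketone's carbonyl group s-cis to the reacting double bond, and its reacting atoms form a ring of five atoms. How high is that saddle point?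

Energies are electronic, at B3LYP-D3(BJ)/def2-SVP; the barrier is counted from the complex of the two partners; each number in a solvent rests on single points at the gas-phase geometries and is set against the gas phase; 0.5 kcal/mol or less counts as about the same. The calculation finds a barrier of 11.2 kcal/mol in the gas phase for this step. In acetonitrile the conductor-like model raises the barrier by 0.4 kcal/mol and SMD lowers it by 0.3 kcal/mol: both count as about the same as in the gas phase. In toluene the conductor-like model raises the barrier by 0.2 kcal/mol and SMD lowers it by 0.3 kcal/mol: both count as about the same as in the gas phase. In the conductor-like model the barrier comes out about the same in acetonitrile and in toluene: 0.2 kcal/mol apart. By charge is meant the IAO charge. The labelled atoms are C3, S6 and O9 of the three-atom row and C7 and C8 of the reacting vinyl group; at them C3-C8 and O9-C7 form, C3-S6 and C8-C7 each drop to a single bond, and S6-O9 is drawn single on both sides. At the transition state the labelled atoms bear 0.50 e less charge, signs aside, than at the reactant end of the path. In every 100 steps computed alike whose labelled atoms bear over 0.10 e less charge, signs aside, at the transition state, acetonitrile in the conductor-like model lowers the barrier in 30, raises it in 35 and leaves it about the same in 35: this step belongs to the 35 with about the same barrier; in SMD acetonitrile leaves this step's barrier about the same. Oxidised sulfur needs a larger basis than def2-SVP. With the geometries unchanged, a better level, ωB97M-V/def2-TZVP, gives this step a gas-phase barrier of 19.4 kcal/mol.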